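In `CC(=O)[CH:5]=[N+:2]=[N-:8].CC(=O)[C:3]#[CH:4]>>CC(=O)[C@@H:5]1[N:2]=[N:8][C:3](C(C)=O)=[CH:4]1`, an acetyl group sits directly on one reacting carbon of each molecule. As drawn, from left to right, this step is a 1,3-dipolar cycloaddition of a diazo compound to an alkyne. In the diazo compound `CC(=O)[CH:5]=[N+:2]=[N-:8]`, C5 carries an acetyl group and one hydrogen and is doubly bonded to N2. N2 bears the formal positive charge and stands between C5 and N8, while N8, the end of the chain, bears the formal negative charge. C5, N2 and N8 are the three atoms that this molecule contributes to the bond changes. In the alkyne `CC(=O)[C:3]#[CH:4]`, C3 and C4 are joined by the triple bond. C3 carries the other acetyl group, and C4 carries one hydrogen and no other group. The carbonyl carbon of each acetyl group stands next to a reacting atom but lies outside the set of reacting atoms, and neither carbonyl bond changes.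

The labels pair C5 with C4 and N8 with C3. Two bonds form, C5-C4 and N8-C3. In the same step, C5-N2 drops to a single bond and C4-C3 drops to a double bond. The link between the two nitrogens is drawn as a double bond on both sides of the arrow. The product `CC(=O)[C@@H:5]1[N:2]=[N:8][C:3](C(C)=O)=[CH:4]1` holds a new ring of five atoms, closed through these two new bonds, and it carries no formal charges. C5 now bears its acetyl group, its hydrogen, N2 and C4, and it is drawn as a stereocentre. C3 now bears N8 beside its acetyl group, and C4 stands between the two carbons that carry acetyl groups.

Geometries from B3LYP-D3(BJ)/def2-SVP; on them electronic energies in the gas phase, barriers from the separated molecules. The barrier of this step: 16.2 kcal/mol at B3LYP/def2-SVP; 9.6 kcal/mol at B3LYP-D3(BJ)/def2-SVP; the move, -6.6 kcal/mol. Among the 226 steps of its class computed alike the median move is -7.9 kcal/mol; between -9.7 kcal/mol and -6.2 kcal/mol lie eight of ten: this step lies inside that span. In eight of ten or more of these steps the class's median, added to the barrier at B3LYP/def2-SVP, gave the barrier at B3LYP-D3(BJ)/def2-SVP to within 1.8 kcal/mol: on a next step of the class computed alike allow for that much. Held against this step: the sum, 8.3 kcal/mol, lies 1.3 kcal/mol from the barrier at B3LYP-D3(BJ)/def2-SVP, 9.6 kcal/mol: inside the allowance.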